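`Cl[C:9]1=[CH:4]C[CH:8]=[CH:3]1.O=C[C:6](Cl)=[CH2:5]`

Six atoms make up the ring in which the bonds change: C4, C9, C3 and C8 of the diene `Cl[C:9]1=[CH:4]C[CH:8]=[CH:3]1`, and C5 and C6 of the alkene `O=C[C:6](Cl)=[CH2:5]`. C4 and C8 are the ends of the diene, joined through a methylene carbon outside that ring, and C9 carries a chlorine. C6 carries a chlorine and the aldehyde group, and C5 is a methylene end. Whichever way the two molecules meet, C9-C3 rises to a double bond, and C4-C9, C3-C8 and C5-C6 each drop to a single bond.

Which ends join? Two pairings exist. In the para pairing C4-C5 and C8-C6 form, as in `Cl[C:9]1=[CH:4]C[CH:8]=[CH:3]1.O=C[C:6](Cl)=[CH2:5]>>O=C[C@@:6]1(Cl)[C@H:8]2C[C@H:4]([C:9](Cl)=[CH:3]2)[CH2:5]1`. In the meta pairing C4-C6 and C8-C5 form, as in `Cl[C:9]1=[CH:4]C[CH:8]=[CH:3]1.O=C[C:6](Cl)=[CH2:5]>>O=C[C@@:6]1(Cl)[C@H:4]2C[C@H:8]([CH:3]=[C:9]2Cl)[CH2:5]1`. Each pairing goes by two names, exo and endo, with the same new bonds under both. That makes four paths: exo para, exo meta, endo meta and endo para, leading in this order to `O=C[C@]1(Cl)C[C@@H]2C[C@H]1C=C2Cl`, `O=C[C@]1(Cl)C[C@H]2C=C(Cl)[C@@H]1C2`, `O=C[C@@]1(Cl)C[C@H]2C=C(Cl)[C@@H]1C2` and `O=C[C@@]1(Cl)C[C@@H]2C[C@H]1C=C2Cl`. What stays open is how far each new bond has come at the transition state, how high each barrier stands, and whether the barriers tell the paths apart.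

How far has each new bond come? Progress along a bond needs a measure: by bond order is meant the Wiberg bond order in the IAO basis, by charge the IAO charge, at B3LYP-D3(BJ)/def2-SVP. Take the exo para path: C4-C5 stands at 49% of its change in bond order at the transition state of the exo para path, and C8-C6 stands at 15% of its change in bond order. On the exo meta path the calculation has two other bonds: C4-C6 stands at 18% of its change in bond order at the transition state of the exo meta path, and C8-C5 stands at 51% of its change in bond order. The endo meta path carries those same two bonds: C4-C6 stands at 18% of its change in bond order at the transition state of the endo meta path, and C8-C5 stands at 51% of its change in bond order. The endo para path returns to the para bonds: C4-C5 stands at 49% of its change in bond order at the transition state of the endo para path, and C8-C6 stands at 16% of its change in bond order.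

How high does each path stand over the two starting molecules? What follows is electronic energy at ωB97M-V/def2-TZVP on geometries from B3LYP-D3(BJ)/def2-SVP in the gas phase wherever nothing else is named, with each barrier counted from the separated molecules. The calculation gives a 10.0 kcal/mol barrier in electronic energy above the separated molecules at ωB97M-V/def2-TZVP//B3LYP-D3(BJ)/def2-SVP in the gas phase on the exo para path. Next comes an 11.7 kcal/mol barrier in electronic energy above the separated molecules at ωB97M-V/def2-TZVP//B3LYP-D3(BJ)/def2-SVP in the gas phase on the exo meta path. Then comes a 12.5 kcal/mol barrier in electronic energy above the separated molecules at ωB97M-V/def2-TZVP//B3LYP-D3(BJ)/def2-SVP in the gas phase on the endo meta path. The remaining path shows a 10.7 kcal/mol barrier in electronic energy above the separated molecules at ωB97M-V/def2-TZVP//B3LYP-D3(BJ)/def2-SVP in the gas phase on the endo para path.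

Can the two para paths be told apart? The barrier in electronic energy above the separated molecules at ωB97M-V/def2-TZVP//B3LYP-D3(BJ)/def2-SVP in the gas phase of the endo para path and that of the exo para path lie 0.7 kcal/mol apart, which counts as about the same. On that gap, the exo para path and the endo para path lie too close to name a winner.

How do para and meta stand under each name? Among the exo paths, the barrier in electronic energy above the separated molecules at ωB97M-V/def2-TZVP//B3LYP-D3(BJ)/def2-SVP in the gas phase on the exo meta path, 11.7 kcal/mol, is higher than that on the exo para path, 10.0 kcal/mol. Among the endo paths, the barrier in electronic energy above the separated molecules at ωB97M-V/def2-TZVP//B3LYP-D3(BJ)/def2-SVP in the gas phase on the endo meta path, 12.5 kcal/mol, is higher than that on the endo para path, 10.7 kcal/mol. Across the four paths the calculation has a range of 2.5 kcal/mol between the lowest and the highest value of the barrier in electronic energy above the separated molecules at ωB97M-V/def2-TZVP//B3LYP-D3(BJ)/def2-SVP in the gas phase in the series.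

Which new bond has come further at each transition state? In the exo pair, at the transition state of the exo para path, C8-C6 is less advanced than C4-C5, and C8-C5 is further along than C4-C6 at the transition state of the exo meta path. In the endo pair, at the transition state of the endo meta path, C4-C6 is less advanced than C8-C5, and C4-C5 is further along than C8-C6 at the transition state of the endo para path.

Where on the way to the products do these saddle points stand? The transition state is early in all four paths.

What remains is the product end of each path: in rising order of the reaction energy in electronic energy between the separate, relaxed molecules of the two sides at ωB97M-V/def2-TZVP//B3LYP-D3(BJ)/def2-SVP in the gas phase: the exo para path, -32.2 kcal/mol, and the endo para path, -32.0 kcal/mol, and the endo meta path, -31.6 kcal/mol, and the exo meta path, -31.4 kcal/mol, about the same.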